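`CC(=O)OC[S@:2](=O)[O:3][CH2:9][C:6](C)=[CH2:1]`

Five atoms form the ring at the transition state: S2, O3, C9, C6 and C1. I write the step out in full before I touch it: `CC(=O)OC[S@:2](=O)[O:3][CH2:9][C:6](C)=[CH2:1]>>CC(=O)OC[S:2](=O)([CH2:1][C:6](C)=[CH2:9])=[O:3]`. As drawn, from left to right, this step is a [2,3] rearrangement of an allyl sulfinate to an allyl sulfone.

Now I read the labels. On the left, S2 carries O3, a second oxygen and a methylene carbon with the ester group on it. O3 is joined to C9, C9 to C6, and C6 carries a methyl group and a double bond to C1. On the right, S2 carries two oxygens and two carbons. I go through the changes one bond at a time. C1-S2 forms. C9-O3 breaks. C6-C9 rises to a double bond. C1-C6 drops to a single bond. O3-S2 rises to a double bond. The ester group and the methyl group stay as drawn.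

So the bonds are settled. The energy is still open. How high is the saddle point above the reactant? One saddle point carries several numbers, all correct, so which number goes with which kind of energy? And which way does each correction move it?

I fix my convention now. The setting, unless another is named: electronic energy, ωB97M-V/def2-TZVP//B3LYP-D3(BJ)/def2-SVP, the gas phase, with a barrier measured from the reactant at its lowest located minimum. The bare climb comes to a barrier of 34.5 kcal/mol at ωB97M-V/def2-TZVP//B3LYP-D3(BJ)/def2-SVP in the gas phase, in electronic energy, above the reactant at its lowest located minimum. That is my starting number.

I add the zero-point energy of the vibrations. This step then has a barrier of 33.4 kcal/mol at ωB97M-V/def2-TZVP//B3LYP-D3(BJ)/def2-SVP in the gas phase, in electronic energy with zero-point energy, above the reactant at its lowest located minimum. I want the shift as well. Going from electronic energy to electronic energy with zero-point energy at B3LYP-D3(BJ)/def2-SVP in the gas phase lowers the barrier, counted from the reactant at its lowest located minimum, by 1.1 kcal/mol.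

The enthalpy of activation is the heat content of the saddle point minus that of the reactant, with zero-point and thermal motion counted in at constant pressure. Here the step shows a barrier of 33.1 kcal/mol at ωB97M-V/def2-TZVP//B3LYP-D3(BJ)/def2-SVP in the gas phase, in enthalpy, above the reactant at its lowest located minimum. Again I take the shift. Going from electronic energy to enthalpy at B3LYP-D3(BJ)/def2-SVP in the gas phase lowers the barrier, counted from the reactant at its lowest located minimum, by 1.4 kcal/mol.

Free energy comes now, harmonic in all modes. The step carries a barrier of 34.8 kcal/mol at ωB97M-V/def2-TZVP//B3LYP-D3(BJ)/def2-SVP in the gas phase, in free energy (harmonic, 1 atm), above the reactant at its lowest located minimum. Its shift is the next thing I note. Going from electronic energy to free energy (harmonic, 1 atm) at B3LYP-D3(BJ)/def2-SVP in the gas phase moves the barrier, counted from the reactant at its lowest located minimum, by 0.3 kcal/mol: the two values count as about the same.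

Then I change the treatment of the low modes and keep the standard state. The step now carries a barrier of 34.0 kcal/mol at ωB97M-V/def2-TZVP//B3LYP-D3(BJ)/def2-SVP in the gas phase, in free energy (low modes after Grimme, 1 atm), above the reactant at its lowest located minimum.

Last, I change the standard state. The harmonic route gives a barrier of 34.8 kcal/mol at ωB97M-V/def2-TZVP//B3LYP-D3(BJ)/def2-SVP in the gas phase, in free energy (harmonic, 1 M), above the reactant at its lowest located minimum. The route with the low modes after Grimme gives a barrier of 34.0 kcal/mol at ωB97M-V/def2-TZVP//B3LYP-D3(BJ)/def2-SVP in the gas phase, in free energy (low modes after Grimme, 1 M), above the reactant at its lowest located minimum.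

Where does the step lead? I get a 2.5 kcal/mol reaction energy at B3LYP-D3(BJ)/def2-SVP in the gas phase, in electronic energy, between the minima at the two ends of the path. I also get a -10.7 kcal/mol reaction energy at ωB97M-V/def2-TZVP//B3LYP-D3(BJ)/def2-SVP in the gas phase, in electronic energy, between the minima at the two ends of the path.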